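Study notes, the step as drawn for reference: `O=C1CC/[N+:6](=[CH:4]/c2ccccc2)[N-:8]1.[CH2:1]=[O:5]>>O=C1CC[N:6]2[C@H:4](c3ccccc3)[O:5][CH2:1][N:8]12`. C4 carries a phenyl group and one hydrogen, and it is double-bonded to N6, which has the formal plus charge. N8 has the formal minus charge and sits directly on the ring carbonyl group. N6 and N8 are neighbours in a five-membered ring that also holds two methylene groups. On the other molecule, C1 carries two hydrogens and O5 carries nothing further. Partner A is `O=C1CC/[N+:6](=[CH:4]/c2ccccc2)[N-:8]1`, which bears C4, N6 and N8, and partner B is `[CH2:1]=[O:5]`, which bears C1 and O5.

The step drawn here, read from left to right, is a 1,3-dipolar cycloaddition of an azomethine imine to a carbonyl group.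

C4-O5 forms and N8-C1 forms. C4-N6 drops to a single bond and O5-C1 drops to a single bond. C4 ends up as a ring carbon holding phenyl, hydrogen, N6 and O5, and C1 ends up as a methylene group between O5 and N8. The product as drawn has a new five-membered ring fused on the old one, sharing the nitrogen-nitrogen bond. The ring carbonyl group and the phenyl group are drawn unchanged on both sides.

What is open: how long are the two new bonds at the saddle point, how far has each come, where does that point lie between the ends, which partner hands over electrons, what does bending each partner cost, and how high is the climb?

The optimised saddle point has 2.07 Å for C4-O5 and 1.82 Å for N8-C1 at the transition state. The product end has C4-O5 measuring 1.43 Å at the product end of the path and N8-C1 measuring 1.46 Å.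

Now for progress along the path: charges are IAO charges and bond orders are Wiberg bond orders in the IAO basis, at B3LYP-D3(BJ)/def2-SVP. C4-O5 has made 31% of its change in bond order at the transition state, and N8-C1 has made 56% of its change in bond order. The two bonds drawn double in the reactants stand at a bond order of 1.38 for C4-N6 and a bond order of 1.40 for O5-C1. The step has a synchronicity of 0.71 at the transition state. As for its place between the ends, the transition state is central, and the path runs in one stage.

Which partner hands over electrons? Partner A has given up 0.21 e of charge at the transition state, and partner B has taken up 0.21 e of charge at the transition state.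

Now the energies: here the level is ωB97M-V/def2-TZVP//B3LYP-D3(BJ)/def2-SVP in the gas phase, energies are told in free energy (harmonic, 1 M) and a barrier is measured from the separated molecules, save where something else is named. Across the frontier orbitals, the gap from the HOMO of partner B to the LUMO of partner A at B3LYP-D3(BJ)/def2-SVP, 5.3 eV, is larger than the gap from the HOMO of partner A to the LUMO of partner B at B3LYP-D3(BJ)/def2-SVP, 4.5 eV.

What does bending each partner cost? The electronic distortion energy of partner A at B3LYP-D3(BJ)/def2-SVP in the gas phase, 18.2 kcal/mol, is larger than that of partner B, 13.7 kcal/mol. The calculation also finds an electronic interaction energy of -28.2 kcal/mol between the two distorted partners at the transition state at B3LYP-D3(BJ)/def2-SVP in the gas phase.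

How high is the climb? It comes out as a 16.9 kcal/mol barrier at ωB97M-V/def2-TZVP//B3LYP-D3(BJ)/def2-SVP in the gas phase, in free energy (harmonic, 1 M), above the separated molecules.

Where does the step end? It ends with a -15.4 kcal/mol reaction energy at ωB97M-V/def2-TZVP//B3LYP-D3(BJ)/def2-SVP in the gas phase, in free energy (harmonic, 1 M), between the separate, relaxed molecules of the two sides.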